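Two bonds change in the reaction `N(c1c(cccc1)C(=O)NS(c1ccc(cc1)C(F)(F)F)(=O)=O)C(=O)Cn1c(c(n[c:6](c1)[Cl:8])NC(=O)NC(C)(C)C)=O.C1CCC[NH:9]1>>c1cc(c(C(NS(c2ccc(C(F)(F)F)cc2)(=O)=O)=O)cc1)NC(=O)Cn1c[c:6](nc(NC(=O)NC(C)(C)C)c1=O)[NH+:9]1CCCC1.[Cl-:8]`: C6-N9 forms and C6-Cl8 breaks. On the left, Cl8 is bonded to the ring carbon C6 of the substrate, and N9 is the ring nitrogen of the pyrrolidine and bears one hydrogen. On the right, N9 is bonded to C6, keeps its hydrogen and bears a positive formal charge, while Cl8 stands apart as an anion. The remainder of the substrate, including the sulfonyl group and its trifluoromethyl-bearing ring, is drawn alike on both sides. What happens here is an attack of a neutral amine at a heteroaryl carbon that carries chlorine.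

How high is the barrier of this step? How far does that number depend on the kind of energy quoted? And how far on the zero from which it is counted? Answering these questions takes a convention: numbers mean gas-phase electronic energy, measured from the isolated molecules, where nothing else is named. Structures and energies rest on OrbMol v2 (a neural network potential).

At the saddle point of this step the calculation shows a barrier of 24.9 kcal/mol above the separate molecules, in electronic energy. Beyond electronic energy, the calculation also supplies free energy, in which low vibrational modes receive a separate treatment. In the treatment after Grimme, the entropy of each vibration lies between that of a harmonic oscillator and that of a free rotor, the softer the vibration the closer to the rotor, while zero-point energy and enthalpy stay harmonic. Free energy places the same saddle point at a barrier of 40.9 kcal/mol above the separate molecules, in free energy (low modes after Grimme, 298 K, 1 atm). The barrier measured from the isolated molecules rises by 16.0 kcal/mol when free energy replaces electronic energy. The path began from a single starting conformer.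

From where is the barrier counted? The reactant side offers two zeros: the separated molecules, and the minimum in which both partners are held in one structure. Taken from that minimum, the electronic count is a barrier of 36.4 kcal/mol above the two partners' complex, in electronic energy. The electronic barrier is 11.5 kcal/mol higher from the complex of both partners than from the isolated molecules. Free energy from that same minimum gives a barrier of 38.4 kcal/mol above the complex of the two partners, in free energy.

Where does the step lead? This step has a reaction energy of 6.9 kcal/mol from start to end of the path, with the products still together as an ion pair (a count that starts at the reactant complex), in electronic energy. The potential aims to copy ωB97M-V with def2-TZVPD. A shift fitted to DFT on related steps lowered the energy of the saddle point by three tenths of a kcal/mol.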